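Which bonds have to be made and broken in `O=[CH:6]/[CH:2]=[N:4]/O>>O=[C:6]=[CH:2][NH:4]O`, and what becomes of N4-H6, C6-H6, C6-C2 and C2-N4? This step is classed by the bonds that change in it: a hydrogen-nitrogen bond forms, a carbon-hydrogen bond breaks, a carbon-carbon single bond becomes a double bond and a carbon-nitrogen double bond becomes a single bond; the other members are steps that start from one molecule, taken from two public data sets and computed anew, that share this pattern. In the steps of one class the same bonds change and the same ones share an atom; the members have at most 8 non-hydrogen atoms. The reactant carries an aldehyde and an oxime on one two-carbon chain. C6 is the aldehyde carbon: it has a double bond to oxygen, the hydrogen H6 and a single bond to C2. C2 bears one hydrogen and has a double bond to N4, and N4 bears a hydroxyl group. The C2-N4 double bond is drawn with C6 and the hydroxyl group on opposite sides. H6 changes partner: C6-H6 breaks and N4-H6 forms. The other two changes lie on the chain between these atoms: C6-C2 rises to a double bond and C2-N4 drops to a single bond. At the saddle point the reacting atoms C6, C2, N4 and H6 form a ring of four atoms. The product is a ketene with a hydroxyamino group: C6 bears no hydrogen and stands between two double bonds, and N4 bears the former H6 and the hydroxyl group beside its single bond to C2. B3LYP-D3(BJ)/def2-SVP, gas phase, for energies, geometries and harmonic frequencies alike; in this class one molecule passes through the saddle point, and both barriers count from the minimum at the reactant end of the path. The energy that vibrations keep at absolute zero, the zero-point energy, differs between starting point and saddle point: that difference is added to the electronic barrier. This step's barrier goes from 71.5 kcal/mol in electronic energy to 67.6 kcal/mol with zero-point energy: by -3.9 kcal/mol. -4.1 kcal/mol is the median correction over 89 of the class's steps, and -4.6 kcal/mol to -3.7 kcal/mol holds four in five of them; the step told here lies inside that range. An estimate for a further step of the class: its electronic barrier with 4.1 kcal/mol taken off, give or take 0.5 kcal/mol; at least four counted steps in five bear that out. Checked on this step itself: 67.4 kcal/mol from the rule, 67.6 kcal/mol from the calculation, a distance of 0.2 kcal/mol, inside the margin.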